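`CCC[C:3](C)(C)[c:8]1[n:5][o:1][c:2](=O)[o:6]1`

Two methyl groups and a propyl chain sit on C3, and the fourth bond of C3 goes to C8, a carbon of the ring in the reaction as drawn: `CCC[C:3](C)(C)[c:8]1[n:5][o:1][c:2](=O)[o:6]1>>CCC[C:3](C)(C)[N:5]=[C:8]=[O:6].O=[C:2]=[O:1]`. As drawn, from left to right, this step is a loss of carbon dioxide from a dioxazolone to an isocyanate (the Lossen type). The reactant holds one ring, and that ring has five members. C8 is bonded to N5 and O6, N5 is bonded to O1, and O1 and O6 are both bonded to C2, which also carries a carbonyl oxygen outside the ring. C3 carries no hydrogen. The product side has two separate molecules. One is the isocyanate `CCC[C:3](C)(C)[N:5]=[C:8]=[O:6]`, in which C8 is the middle atom of the isocyanate group, with N5 on one side and O6 on the other, and N5 carries C3 with its two methyl groups and its propyl chain. The other is carbon dioxide, `O=[C:2]=[O:1]`, made up of C2, O1 and the carbonyl oxygen. The new bond is C3-N5, as C3 passes from C8 to N5. C3-C8, N5-O1 and C2-O6 are gone. C8-O6 rises to a double bond, and O1-C2 rises to a double bond. The comparison is of electronic energies in the gas phase; one set of geometries, optimised at B3LYP-D3(BJ)/def2-SVP, serves both levels; by reaction energy is meant the difference between the separate, relaxed molecules of the two sides. The reaction energy of this step is -45.2 kcal/mol at B3LYP/def2-SVP, -41.0 kcal/mol at B3LYP-D3(BJ)/def2-SVP, a shift of +4.2 kcal/mol. For this class (256 counted steps), the shift has its median at +3.5 kcal/mol; +3.2 kcal/mol to +4.2 kcal/mol holds eight of ten; this step, one of those counted, lies at the upper end of that span. With a further step of this class in hand, add 3.5 kcal/mol to its reaction energy at B3LYP/def2-SVP to estimate the one at B3LYP-D3(BJ)/def2-SVP, with a margin of 0.7 kcal/mol, as far as that span reaches from the median; the margin is on the shift between the two levels alone, not on how accurate either level is. On this step: -45.2 kcal/mol plus 3.5 kcal/mol gives -41.7 kcal/mol; at B3LYP-D3(BJ)/def2-SVP the calculation gives -41.0 kcal/mol; the difference, 0.7 kcal/mol, is inside the margin.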